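Read from the structures, the reaction `N(C(=O)c1ccc2OCCOc2c1)C[C@H]1CC2CC[N:1]1CC2.C[CH2:9][Br:2]>>C[CH2:9][N@+:1]12CC[C@H](CC1)C[C@@H]2CNC(=O)c1ccc2c(c1)OCCO2.[Br-:2]` brings a tertiary ring nitrogen up to a methylene carbon bearing bromine. In the substrate N1 is a bridgehead atom bonded to three ring carbons. One of these ring carbons carries a methylene group joined to the amide nitrogen. The amide carbonyl carbon is bonded to a benzene ring, which is fused to a six-membered ring holding two oxygen atoms. In the bromoethane C9 carries Br2 and a methyl group.

The drawing shows a substitution of halide by a tertiary amine.

N1-C9 forms and C9-Br2 breaks; in the products N1 bears a formal positive charge and bonds to four carbons, and bromide stands apart as an anion. How high is the barrier of this step? To which kind of energy does a quoted height belong, and from which zero is it counted?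

A height needs a convention: barriers start from the separated molecules, as gas-phase electronic energy, unless said otherwise. Both geometries and energies rest on OrbMol v2, a neural network potential.

The calculation gives the step a barrier that comes to 22.2 kcal/mol above the isolated molecules, in electronic energy. The path was followed from one initial conformer.

Electronic energy is the bare term, and the next kind to examine is free energy. In the treatment of low modes after Grimme, the entropy of each vibration lies between that of a harmonic oscillator and that of a free rotor, closer to the rotor the softer the vibration, while zero-point energy and enthalpy stay harmonic. The barrier from the isolated molecules climbs by 14.0 kcal/mol once free energy (1 atm, 298 K, low modes treated after Grimme) is used instead of electronic energy. The step then carries a barrier that comes to 36.2 kcal/mol above the separate molecules, in free energy.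

From where else can the count begin? The reactant side offers a second zero, the two partners bound in one minimum. The electronic barrier is 4.0 kcal/mol higher from the complex of both partners than from the separated molecules. The calculation places the saddle point at a barrier that comes to 26.2 kcal/mol above the complex of both partners, in electronic energy. Beside it stands a barrier that comes to 28.5 kcal/mol above the complex of both partners, in free energy. The potential stands in for ωB97M-V/def2-TZVPD.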